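The question is how high the barrier of the step `CC[C:7]([CH:8]=[CH2:4])=[CH2:5].O=C1NC(=O)[CH:9]=[CH:3]1>>CC[C:7]1=[CH:8][CH2:4][C@H:3]2C(=O)NC(=O)[C@H:9]2[CH2:5]1` stands and how the forming bonds look at its top. The forecaster saw only the structures, the bonds that change, the level, the medium and what was asked, and no number of the calculation.

As drawn, from left to right, this step is a Diels-Alder reaction. Partner A is `[CH2:4]=[CH:8][C:7](=[CH2:5])CC`, which bears C4, C5, C7 and C8, and partner B is `O=C1[CH:3]=[CH:9]C(=O)N1`, which bears C3 and C9. As drawn, partner A is a chain of four carbons with an ethyl group on C7. Its double bonds are C7-C5 and C4-C8, and the single bond C8-C7 joins them. Partner B is a ring of five atoms in which the double bond C3-C9 stands between two carbonyl groups, and both carbonyl groups are attached to the ring nitrogen. Two bonds form, C4-C3 and C5-C9. C8-C7 rises to a double bond, while C4-C8, C7-C5 and C3-C9 each drop to a single bond.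

The forecaster reasoned that the carbonyl groups would pull electron density away from C3 and C9. It reasoned that the ethyl group would push electron density into partner A. That match should make the step reasonably easy. The forecaster expected the two forming bonds to be nearly equal in length because partner B is symmetric. It thought that the ethyl group would favour bonding at C5 and also hinder it, and that these effects would roughly cancel. C4-C3 was expected to be a shade shorter than C5-C9. The forecaster reasoned that the step would be strongly exothermic because two strong sigma bonds would replace two weaker pi bonds. The forecaster concluded that the transition state should be early, with long forming bonds.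

For the energies, energies are given in electronic energy at PBE0-D3(BJ)/def2-SVP//B3LYP-D3(BJ)/def2-SVP in the gas phase, unless something else is named, and a barrier is counted from the separated molecules. This step's numbers are for its exo transition state, which lies above the endo one. Across the whole step, the calculation gives a -59.7 kcal/mol reaction energy in electronic energy between the separate, relaxed molecules of the two sides at PBE0-D3(BJ)/def2-SVP//B3LYP-D3(BJ)/def2-SVP in the gas phase.

The orbitals of the separate partners come next. The gap from the HOMO of partner B to the LUMO of partner A at B3LYP-D3(BJ)/def2-SVP, 6.9 eV, is larger than the gap from the HOMO of partner A to the LUMO of partner B at B3LYP-D3(BJ)/def2-SVP, 3.5 eV.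

Then comes the cost of reaching the top. The 17.8 kcal/mol of electronic energy to distort partner A, the 8.0 kcal/mol of electronic energy to distort partner B and the electronic interaction energy of -17.9 kcal/mol between them add up to the barrier of 7.9 kcal/mol in electronic energy above the separated molecules at B3LYP-D3(BJ)/def2-SVP in the gas phase. The climb itself comes out as a 6.4 kcal/mol barrier in electronic energy above the separated molecules at PBE0-D3(BJ)/def2-SVP//B3LYP-D3(BJ)/def2-SVP in the gas phase. The blind forecast of 12.0 kcal/mol for the barrier in electronic energy above the separated molecules at PBE0-D3(BJ)/def2-SVP//B3LYP-D3(BJ)/def2-SVP in the gas phase came out 5.6 kcal/mol too high.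

Now the geometry of the top. The optimised structure has C4-C3 measuring 2.31 Å at the transition state. The forecast of 2.25 Å for C4-C3 came out 0.06 Å too short, which counts as a hit. At the other end of partner A, the same structure has C5-C9 measuring 2.27 Å. The forecast of 2.28 Å for C5-C9 came out 0.01 Å too long, which counts as a hit.

How far the bonding has moved is the last matter. By bond order is meant the Wiberg bond order in the IAO basis, by charge the IAO charge, at B3LYP-D3(BJ)/def2-SVP. The two new bonds carry a bond order of 0.31 for C4-C3 at the transition state and a bond order of 0.33 for C5-C9. The carbon chain of partner A shows a bond order of 1.32 for C8-C7, a bond order of 1.56 for C4-C8 and a bond order of 1.50 for C7-C5. The ring of partner B shows a bond order of 1.47 for C3-C9.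

Along the path the bonds change in one stage, and along the path C5-C9 and C4-C3 change together. The structure has a synchronicity of 0.97 at the transition state. C4-C3 has covered 31% of the way to its product bond order at the transition state, and C5-C9 has covered 33% of the way to its product bond order. On average the two forming bonds stand at 32% of their change in bond order. The blind forecast that the transition state would be early holds: the saddle point is early. On the same geometries the more reliable ωB97M-V/def2-TZVP gives this step a barrier of 14.7 kcal/mol and a reaction energy of -49.8 kcal/mol.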